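On the board we have `C[N:9]=[N+:2]=[N-:1].CCCC[C:4]#[CH:5]>>CCCC[c:4]1[n:9](C)[n:2][n:1][cH:5]1`. A methyl group sits on N9, a butyl chain sits on C4, and C5 carries a hydrogen. N2 and N1 carry no group at all.

As drawn, from left to right, this step is a 1,3-dipolar cycloaddition of an azide to an alkyne.

Let us name the two molecules: partner A is `C[N:9]=[N+:2]=[N-:1]`, which bears N1, N2 and N9, and partner B is `[CH:5]#[C:4]CCCC`, which bears C4 and C5. Two bonds have to form, N9-C4 and N1-C5. They close a ring of five atoms, running N9, N2, N1, C5, C4, and the methyl group and the butyl chain end up on neighbouring ring atoms.

What would one guess from the drawing alone? The forecaster reasoned that partner A would have to bend and partner B would have to distort. It argued that neither partner would be electronically activated. It concluded that those demands would set the height of the barrier.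

We will want to count progress along each bond, and bond orders are Wiberg bond orders in the IAO basis and charges are IAO charges, at B3LYP-D3(BJ)/def2-SVP.

The forecaster expected N1-C5 to be further along than N9-C4. It reasoned, mistakenly, that N1 would carry the larger coefficient of the highest occupied orbital of partner A; in an azide that coefficient lies on the substituted nitrogen, here N9. It thought that C5 would carry the larger coefficient of the lowest unoccupied orbital of partner B. It also argued that the methyl group on N9 would come close to the butyl chain on C4, and it reasoned that this contact would delay N9-C4. The forecaster guessed a length for N1-C5 and a length for N9-C4.

Now let us go to the saddle point. The path runs in one stage. The optimised structure has 2.23 Å for N9-C4 and 2.14 Å for N1-C5 at the transition state.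

The forecast of 2.30 Å for N9-C4 proved 0.07 Å too long, which counts as a hit. For the other contact, the forecast of 2.15 Å for N1-C5 proved 0.01 Å too long, which counts as a hit.

How far has each bond come? N9-C4 has covered 20% of the way to its product bond order, and N1-C5 has covered 24% of the way to its product bond order. On average the two forming bonds stand at 22% of their change in bond order.

The blind forecast that N1-C5 would be further along than N9-C4 at the transition state does not hold: at the transition state, N1-C5 and N9-C4 are about equally far along.

The bonds of the partners themselves stand at a bond order of 2.53 for C4-C5 at the transition state, beside a bond order of 1.47 for N9-N2 and a bond order of 2.09 for N2-N1. Where does that put the saddle point between the two ends of the path? The transition state is early.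

Which partner gives electrons? Partner B has given up 0.03 e of charge at the transition state, and partner A has taken up 0.03 e of charge at the transition state. The orbitals speak to the same question: the gap from the HOMO of partner B to the LUMO of partner A at B3LYP-D3(BJ)/def2-SVP, 6.5 eV, is smaller than the gap from the HOMO of partner A to the LUMO of partner B at B3LYP-D3(BJ)/def2-SVP, 8.0 eV.

Now we come to the height of the climb. Unless something else is named, an energy here is an electronic energy at ωB97M-V/def2-TZVP on geometries from B3LYP-D3(BJ)/def2-SVP in the gas phase and a barrier is counted from the separated molecules. For this step the calculation gives a 20.3 kcal/mol barrier above the separated molecules, in electronic energy at ωB97M-V/def2-TZVP//B3LYP-D3(BJ)/def2-SVP in the gas phase.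

The blind forecast of 24.0 kcal/mol for the barrier in electronic energy above the separated molecules at ωB97M-V/def2-TZVP//B3LYP-D3(BJ)/def2-SVP in the gas phase proved 3.7 kcal/mol too high.

What does it cost to bend each partner into shape? Here the electronic distortion energy of partner B at B3LYP-D3(BJ)/def2-SVP in the gas phase, 7.7 kcal/mol, is smaller than that of partner A, 18.7 kcal/mol. The 18.7 kcal/mol of electronic energy to distort partner A, the 7.7 kcal/mol of electronic energy to distort partner B and the electronic interaction energy of -11.9 kcal/mol between them add up to the barrier of 14.5 kcal/mol in electronic energy above the separated molecules at B3LYP-D3(BJ)/def2-SVP in the gas phase.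

That leaves the other end of the path, where the ring stands closed, with N9-C4 measuring 1.36 Å at the product end of the path and N1-C5 measuring 1.36 Å. The step closes with a -75.0 kcal/mol reaction energy between the separate, relaxed molecules of the two sides, in electronic energy at ωB97M-V/def2-TZVP//B3LYP-D3(BJ)/def2-SVP in the gas phase.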